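Which bonds have to be made and which broken, atom label by atom label, in `CC[CH:1]=[N+:2]=[N-:3].C/[CH:6]=[CH:8]/C=O>>CC[C@H:1]1[N:2]=[N:3][C@@H:6](C)[C@@H:8]1C=O`? The step drawn here, read from left to right, is a 1,3-dipolar cycloaddition of a diazo compound to an alkene. What is each molecule? On the left you have a diazo compound: C1 carries an ethyl group and one hydrogen and is double-bonded to N2, and N2, with a formal plus charge, is double-bonded to N3, with a formal minus charge. Its partner is an unsaturated aldehyde, drawn trans, with a double bond between C6 and C8: C6 carries a methyl group and one hydrogen, C8 an aldehyde group and one hydrogen. What do you look for on the right? Two new bonds: C1-C8 forms and N3-C6 forms. Is any bond gone altogether? You find none between the labelled atoms: C1-N2 drops to a single bond, and C8-C6 drops to a single bond. The product is a five-membered ring, running C1, N2, N3, C6, C8, and N2 and N3 carry no formal charge in it. You will also see that C1, C6 and C8 are each drawn as a stereocentre. All energies are electronic energies in the gas phase; each reaction energy is taken between the separate, relaxed molecules of the two sides; only the level of the energy changes: the geometries are those of B3LYP-D3(BJ)/def2-SVP. For this step the calculation gives a reaction energy of -32.3 kcal/mol at B3LYP-D3(BJ)/def2-SVP and of -27.9 kcal/mol at B3LYP-D3(BJ)/def2-TZVP; that is a shift of +4.4 kcal/mol. Within the class, over 719 counted steps, the same change of level shifts the reaction energy by +4.7 kcal/mol in the median, by +3.8 kcal/mol to +6.3 kcal/mol in eight of ten; this step is among those counted and lies inside that span. Given a further step of the class, add 4.7 kcal/mol to the value at B3LYP-D3(BJ)/def2-SVP, and the result estimates its reaction energy at B3LYP-D3(BJ)/def2-TZVP; the margin is 1.6 kcal/mol, that span's farthest reach from its median; that margin is on the change of level alone. Applied to this step, the rule turns -32.3 kcal/mol into -27.6 kcal/mol (plus 4.7 kcal/mol), where B3LYP-D3(BJ)/def2-TZVP gives -27.9 kcal/mol, 0.3 kcal/mol away, inside the margin. With the geometries unchanged, a better level, ωB97M-V/def2-TZVP, gives this step a reaction energy of -38.9 kcal/mol.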